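The starting molecule is `C[C:1](=[CH2:6])[O:8][CH2:7]/[CH:5]=[CH:9]/C#N`. C1 carries a methyl group, a double bond to the methylene end C6, and a single bond to the oxygen O8. O8 is in turn bonded to the methylene carbon C7, and C7 is bonded to C5, which is doubly bonded to C9. C9 bears the cyano group. Counting from C6 through C1, O8, C7 and C5 to C9 gives a chain of six atoms with a double bond at each end.

The product is `C[C:1]([CH2:6][C@H:9](C#N)[CH:5]=[CH2:7])=[O:8]`. Here C6 is bonded to C9, so C6-C9 forms. O8 is no longer attached to C7, so O8-C7 breaks. The remaining four bonds of the chain change their drawn order. C1-O8 rises to a double bond, and the methyl group on C1 now belongs to a ketone. C7-C5 rises to a double bond and gives a vinyl group. C6-C1 drops to a single bond. C5-C9 drops to a single bond, and C9 becomes a stereocentre that still holds the cyano group.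

In the transition state the reacting atoms form a ring of six atoms, of boat shape.

Three things are open. Do the breaking bond and the forming bond change together or one after the other? Where on the path does the transition state lie? How high is the barrier?

Two conventions are needed before the path is walked. On the bonds: by bond order is meant the Wiberg bond order in the IAO basis, by charge the IAO charge. On the energies: unless something else is named, an energy here is an electronic energy at B3LYP-D3(BJ)/def2-SVP in the gas phase, and a barrier is counted from the minimum at the reactant end of the path.

What is there to look at on the reactant side of the summit? The two bonds to watch are the link from the oxygen to its methylene carbon and the gap between the two chain ends. In the calculation, at 23% of the stretch of the path in which the bonds change the electronic energy at B3LYP-D3(BJ)/def2-SVP in the gas phase is 25.3 kcal/mol above the minimum at the reactant end of the path, with C6-C9 at 2.57 Å (bond order 0.11), O8-C7 at 1.73 Å (0.68).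

Does one of the two bonds move ahead of the other? The computed bond orders decide this: along the path O8-C7 changes before C6-C9.

Where does the summit stand? Within the path, the transition state comes at 41% of the stretch of the path in which the bonds change.

How high is the summit? The path's own top corresponds to a barrier of 29.8 kcal/mol in electronic energy above the minimum at the reactant end of the path at B3LYP-D3(BJ)/def2-SVP in the gas phase. A single-point energy on the same geometries yields a barrier of 36.4 kcal/mol in electronic energy above the minimum at the reactant end of the path at ωB97M-V/def2-TZVP//B3LYP-D3(BJ)/def2-SVP in the gas phase.

What remains is the product end. The things to look at there are the carbon-carbon contact between the former chain ends and the separation of the oxygen from the carbon it once held. Close to the end, at 99% of the stretch of the path in which the bonds change the electronic energy at B3LYP-D3(BJ)/def2-SVP in the gas phase is 0.3 kcal/mol above the minimum at the reactant end of the path, with C6-C9 at 1.67 Å (bond order 0.89), O8-C7 at 2.48 Å (0.02).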